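What could the forecaster see? It could see the structures and the bonds that change, and it could see no number of the calculation. The step as drawn is `CO[C:7]1=[C:1](C(F)(F)F)[O:4][C:6](=[O:2])[C:5]1=[O:3]>>CO[C:7]([C:1](C(F)(F)F)=[O:4])=[C:5]=[O:3].[C-:6]#[O+:2]`. As drawn, from left to right, this step is a loss of carbon monoxide from a furan-2,3-dione to an alpha-oxoketene. The reactant is a five-membered ring. Reading round it, C7 bears the methoxy group and is double-bonded to C1, C1 bears the trifluoromethyl group and is joined to the ring oxygen O4, and O4 is joined to C6. C6 carries the carbonyl oxygen O2, and C5, which carries the carbonyl oxygen O3, links C6 back to C7. Two bonds break, O4-C6 and C6-C5, and C6 leaves with O2 as carbon monoxide.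

The forecaster judged the bond between the two carbonyl carbons to be intrinsically weak. The lone pair of the methoxy group on C7 should push C6-C5 toward cleavage, and that bond should be well stretched at the transition state. The forecaster thought O4-C6 would stay moderately elongated, since the leaving fragment should still be partly held in an acyl-oxygen contact. The forecaster reasoned that a very stable departing molecule should keep the barrier within reach of moderate heating. The transition state was expected to stand midway between reactant and product.

Three things have to be known now: how far each ring bond has stretched, what the climb costs, and where the saddle point stands on the path.

Start with the bond from the ring oxygen to C6. The optimised structures have an O4-C6 distance of 1.38 Å at the reactant end of the path and an O4-C6 distance of 2.17 Å at the transition state. The forecast of 1.62 Å for O4-C6 is 0.55 Å shorter than the calculated value.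

What about the bond between the two carbonyl carbons? In the calculation the path holds a C6-C5 distance of 1.56 Å at the reactant end of the path and a C6-C5 distance of 2.05 Å at the transition state. The forecast of 2.05 Å for C6-C5 is exactly the calculated value and counts as a hit.

Next comes the cost, and its terms must be fixed before any energy is weighed: energies are given in free energy (harmonic, 1 M) at ωB97M-V/def2-TZVP//B3LYP-D3(BJ)/def2-SVP in the gas phase, unless something else is named, and a barrier is counted from the minimum at the reactant end of the path. What separates the two ends of the path? The calculation gives a reaction energy of 7.9 kcal/mol in free energy (harmonic, 1 M) between the minima at the two ends of the path at ωB97M-V/def2-TZVP//B3LYP-D3(BJ)/def2-SVP in the gas phase. How high is the climb between them, and how much does the figure depend on the functional? With the saddle point and the minima on both sides kept as optimised at B3LYP-D3(BJ)/def2-SVP, the barrier in free energy (harmonic, 1 M) above the minimum at the reactant end of the path in the gas phase comes to 26.5 kcal/mol at B3LYP-D3(BJ)/def2-SVP, 24.7 kcal/mol at M06-2X/6-311+G(d,p), 28.1 kcal/mol at M06-2X/6-31G(d), 33.4 kcal/mol at PBE0-D3(BJ)/def2-SVP and 25.8 kcal/mol at ωB97M-V/def2-TZVP. The blind forecast of 31.0 kcal/mol for the barrier in free energy (harmonic, 1 M) above the minimum at the reactant end of the path at ωB97M-V/def2-TZVP//B3LYP-D3(BJ)/def2-SVP in the gas phase lies 5.2 kcal/mol over the calculated value.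

That leaves the position of the saddle point, and a careful reader will ask what yardstick measures it. By bond order is meant the Wiberg bond order in the IAO basis, by charge the IAO charge, at B3LYP-D3(BJ)/def2-SVP. The two ring bonds come to O4-C6 with a bond order of 0.19 at the transition state and C6-C5 with a bond order of 0.38. What has happened at the departing carbon? The calculation assigns C6 with a charge of 0.48 e at the reactant end of the path and C6 with a charge of 0.29 e at the transition state. The bonds that stay behind also need checking, and the structure shows O4-C1 with a bond order of 1.63, C5-C7 with a bond order of 1.36 and C5-O3 with a bond order of 1.96. Is there any intermediate to reckon with? The path runs in one stage. In which sequence do the two ring bonds go? Along the path C6-C5 lags behind O4-C6. How far has each one come? O4-C6 stands at 82% of its change in bond order at the transition state, and C6-C5 stands at 57% of its change in bond order. The two breaking bonds have made 70% of their change in bond order on average. The blind forecast that the transition state would be central does not hold: the saddle point is late.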